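Which bonds does the step `N#CC[C:5]#[N+:6][S-:1].CO[C@H](C)[CH:2]=[O:9]>>CO[C@H](C)[C@@H:2]1[C:5](CC#N)=[N:6][S:1][O:9]1` make, which does it lose, and what stands at its reacting atoms?

The step drawn here, read from left to right, is a 1,3-dipolar cycloaddition of a nitrile sulfide to a carbonyl group. This way round is one of two ways in which these two partners could add; calculation alone does not settle which way such partners take in an experiment.

Two bonds have to be made, C5-C2 and S1-O9, and both are new on the product side. No pair of atoms loses its bond altogether: C5-N6 is drawn as a triple bond on the left and a double bond on the right, and C2-O9 drops to a single bond. The left side holds two molecules. One is a nitrile sulfide, a chain of C5, N6 and S1 in which N6 bears a formal positive charge and the end atom S1 a formal negative charge. C5 carries a methylene carbon, and that carbon carries a cyano group. The other molecule is an aldehyde: C2 bears a hydrogen, a double bond to O9, and a stereocentre with a methoxy group and a methyl group on it. The right side holds one neutral molecule with a five-membered ring of C2, C5, N6, S1 and O9. This product carries two stereocentres bonded to each other, C2 and the carbon with the methoxy group.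

One set of geometries, optimised at B3LYP-D3(BJ)/def2-SVP, serves both levels; each reaction energy is taken between the separate, relaxed molecules of the two sides; the energies are electronic, in the gas phase. For this step the calculation gives a reaction energy of -26.1 kcal/mol at B3LYP-D3(BJ)/def2-SVP and of -26.0 kcal/mol at B3LYP-D3(BJ)/def2-TZVP; that is a shift of +0.1 kcal/mol. For this class (63 counted steps), the shift has its median at +2.9 kcal/mol; +2.2 kcal/mol to +3.5 kcal/mol holds eight of ten; this step is not among those counted; it lies under that span. With a further step of this class in hand, the reaction energy at B3LYP-D3(BJ)/def2-TZVP is estimated as the one at B3LYP-D3(BJ)/def2-SVP plus 2.9 kcal/mol, with a margin of 0.7 kcal/mol, that span's farthest reach from its median; such a margin covers the move from one level to the other and says nothing of the error left at the second. Worked on this step, -26.1 kcal/mol plus 2.9 kcal/mol makes -23.2 kcal/mol, against -26.0 kcal/mol at B3LYP-D3(BJ)/def2-TZVP, 2.8 kcal/mol away, outside the margin. For steps of this kind the more reliable ωB97M-V/def2-TZVP puts the reaction energy about 11 kcal/mol lower than B3LYP-D3(BJ)/def2-TZVP does, which would make it about -37 kcal/mol for this step.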